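`[RhH2+:6]<-1<-2(<-[P:3](C)(c3c(cccc3)[P:5]2(C)C)C)(<-[OH:1]C)<-[CH:7](=[CH2:8]1)c1c(scc1)C[NH:2][C@H]1[C@@H]([C@H]2C(C)([C@H](C2)C1)C)C`

Next to Rh6 we put a pair of hydrides, H6 among them, and the alkene C7-C8, and the step goes up on the board: `[RhH2+:6]<-1<-2(<-[P:3](C)(c3c(cccc3)[P:5]2(C)C)C)(<-[OH:1]C)<-[CH:7](=[CH2:8]1)c1c(scc1)C[NH:2][C@H]1[C@@H]([C@H]2C(C)([C@H](C2)C1)C)C>>[RhH+:6]<-1(<-[OH:1]C)(<-[P:5](c2c([P:3]1(C)C)cccc2)(C)C)[C@H:7](c1c(C[NH:2][C@@H]2C[C@@H]3C([C@H]([C@H]2C)C3)(C)C)scc1)[CH3:8]`. What happens here is a hydride shift from a cationic rhodium dihydride to the end carbon of a bound alkene. Arrows in the drawing mark ligand atoms that lend electrons to the metal, and arrows from neighbouring carbons stand together for one side-on hold. The ligands of Rh6 at the start include bis(dimethylphosphino)benzene and methanol. C7 carries a thiophene ring, a methylene on the neighbouring ring carbon leads to N2, and N2 sits on a bridged bicyclic frame with methyl groups. H1 belongs to the hydroxyl of the methanol. The alkene starts lined up with the bond from Rh6 to H6, so no turn is in the barrier. For the numbers on this board we lean on one tool. Structures and energies were computed with OrbMol v2 (a neural network potential).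

The forecast came first, from a forecaster who had the drawing, the type of step and a note on the start, and no number. The forecaster reasoned that H6 had only a short way to travel to C8, with little reorganisation beyond the alkene slipping towards C7, and that a hydride opposite a strong donor was loosened while the electron-poor cationic metal made the alkene a good acceptor. The small methyl groups on phosphorus added almost no crowding, the forecaster judged, and the narrow bite of the chelate kept the coordination site open. Hydrogen going to the terminal C8 left the metal on C7, next to the thiophene, where the ring could stabilise developing charge and the new metal-carbon bond, although C7 was the more hindered carbon. The bulky amine arm had to swing a little, but the forecaster placed it away from the metal, probably tied to the methanol through a hydrogen bond from H1 to N2 that lasted across the step and cost little. Lost back-donation, the passage towards an alkyl hydride with an empty site and the extra stability of the aryl-conjugated alkene were counted as a modest price, and the forecaster settled on a small barrier. The forecaster pictured a tight cyclic saddle with H6 still firmly on the metal, the Rh6-H6 bond stretched and the distance from C8 to H6 still long.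

Now the calculation. OrbMol v2 imitates ωB97M-V/def2-TZVPD, and a small network taught at that level on similar steps corrected the electronic energies. The complex bears one positive charge, and no counterion was included. How much does H6 pay for the trip? Numbers mean gas-phase electronic energy, counted from the starting minimum. The path passes through a saddle point 3.6 kcal/mol above the start. The path started from a single initial conformer. Set that against the forecast: for the barrier the guess was 7.0 kcal/mol, 3.4 kcal/mol too high. The end lies at -0.4 kcal/mol against the start, which counts as level. Zero-point energy is left out of the electronic energies, and a hydrogen moves in this step.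

Now we follow the atoms themselves. In the end drawing C7 is bonded to Rh6 and to the thiophene, and C8 is a methyl group. C8-H6 forms, and Rh6-H6 and Rh6-C8 pass into an agostic contact. At the end H6 and C8 are held by Rh6 in an agostic contact, which the drawing does not show. We put H6 on the board first. At the top of the barrier Rh6-H6 measures 1.62 Å; it is 1.58 Å in the starting form and 1.81 Å in the final form. The guess for Rh6-H6 in the transition structure, 1.68 Å, lay 0.06 Å too long. Rh6-C8 is 2.26 Å in the starting form, 2.25 Å at the top of the barrier and 2.31 Å in the final form. C7-C8 measures 1.42 Å at the top of the barrier, against 1.38 Å in the starting form and 1.49 Å in the final form. In the final form C8-H6 reads 1.20 Å. No length is given for C8-H6 at the saddle point, where the method is less certain. Around the metal we write the remaining contacts. Rh6-C7 runs from 2.19 Å at the top of the barrier to 2.09 Å in the final form. Rh6-P3 passes from 2.36 Å in the starting form to 2.32 Å at the top of the barrier and to 2.24 Å in the final form. In the starting form Rh6-P5 is 2.24 Å, at the top of the barrier 2.28 Å, in the final form 2.33 Å. Does the amine arm keep its grip on the methanol? The distance H1···N2 stays at 1.7 Å throughout. Our last lines on the board mark the limits. Forms with the ligands rearranged were not computed. The other steps of the cycle were not computed.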